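`C[C:8]1=[C:6](F)[CH2:2][S:7](=O)(=O)[CH2:3]1>>C[C:8]([C:6](F)=[CH2:2])=[CH2:3].O=[S:7]=O`

`CC(C)(C)O[C:6]1=[C:8](C)[CH2:3][S:7](=O)(=O)[CH2:2]1>>CC(C)(C)O[C:6]([C:8](C)=[CH2:3])=[CH2:2].O=[S:7]=O`

One class holds both reactions shown: taken from left to right as drawn, either one is a cheletropic loss of sulfur dioxide from a 3-sulfolene to a diene.

Both reactions share one frame. On the left-hand side stands a single molecule: a five-membered ring of C2, S7, C3, C8 and C6, with two oxygens on the sulfur S7, a methyl group on C8 and a double bond between C6 and C8. On the right-hand side stand two molecules: an open-chain diene and sulfur dioxide, which is S7 with its two oxygens. Two bonds break, C2-S7 and C3-S7, and the ring is gone. C6-C8 drops to a single bond. C2-C6 rises to a double bond, and C8-C3 rises to a double bond, so the carbons C2, C6, C8 and C3 make a chain with a double bond at each end. The one group that is changed stands on C6: a fluorine atom in the fluoro member, and in the tert-butoxy member a tert-butoxy group, bound to C6 through its oxygen. On the left-hand side the group sits on a ring carbon whose bonds to C2 and C8 change, with C2 between C6 and S7. On the right-hand side it sits on the same atom, now an inner carbon of the diene.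

Structures are not part of the comparison: reactants and products are those optimised at B3LYP-D3(BJ)/def2-SVP for both levels; one definition serves both members: right-hand side less left-hand side, taken between the separate, relaxed molecules of the two sides; neither the kind of energy nor the medium changes: each number is an electronic reaction energy in the gas phase; two reaction energies within 1.0 kcal/mol of each other are too close to call; otherwise the more negative one is named as the lower.

At B3LYP-D3(BJ)/def2-SVP, 5.1 kcal/mol is computed as the reaction energy of the fluoro member, 10.3 kcal/mol as that of the tert-butoxy member: the fluoro member is lower in reaction energy by 5.2 kcal/mol.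

At ωB97M-V/def2-TZVP the fluoro member shows a reaction energy of 15.1 kcal/mol, the tert-butoxy member one of 19.0 kcal/mol: a difference of 3.9 kcal/mol, and the fluoro member lies lower.

The difference, the tert-butoxy member's reaction energy less the fluoro member's, is itself a reaction energy: that of a formal exchange, the tert-butoxy member's reaction run forwards and the fluoro member's run backwards.

The shifts from B3LYP-D3(BJ)/def2-SVP to ωB97M-V/def2-TZVP are +10.0 kcal/mol (the fluoro member) and +8.7 kcal/mol (the tert-butoxy member); the difference reads +5.2 kcal/mol at B3LYP-D3(BJ)/def2-SVP and +3.9 kcal/mol at ωB97M-V/def2-TZVP and so changes by 1.3 kcal/mol.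

For this class the count runs over 397 pairs, which draw on 293 reactions: the median shift of a reaction energy is 9.1 kcal/mol in size, the median change of a difference 0.7 kcal/mol; eight in ten differences change by 1.5 kcal/mol or less; ranking is possible at B3LYP-D3(BJ)/def2-SVP for 300 pairs: at ωB97M-V/def2-TZVP the ranking comes out the same in 269, opposite in none, too close to call in 31; this pair is part of that count.

Given a further pair from this class, no correction is applied: the difference at B3LYP-D3(BJ)/def2-SVP is taken over at ωB97M-V/def2-TZVP, and eight times out of ten that misses by 1.5 kcal/mol or less; the ranking is kept in 269 of 300 ranked pairs; one reaction energy alone shifts by 9.1 kcal/mol in the median, at least double the 0.7 kcal/mol of a difference; what is measured is the change of level, not the error of either level.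

This pair's own difference changes by 1.3 kcal/mol between the two settings, within the rule's 1.5 kcal/mol; and the fluoro member keeps the lower reaction energy from B3LYP-D3(BJ)/def2-SVP to ωB97M-V/def2-TZVP.

How often such an estimate holds was counted on some computed cases of the class; for further cases it may hold less often.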